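Student: How much does the barrier of this step depend on the level of theory?

Tutor: Let us take it patiently, and begin with the groups on the reacting atoms in the drawing: `O=[c:9]1[o:8][c:1](-c2cccc(OC(F)(F)F)c2)[n:7][s:5]1>>O=[C:9]=[O:8].FC(F)(F)Oc1cccc([C:1]#[N+:7][S-:5])c1`. The left side holds a five-membered ring made of C1, N7, S5, C9 and O8. C1 carries a phenyl ring with a trifluoromethoxy group in the meta position, and its ring neighbours are N7 and O8. C9 carries an oxygen outside the ring and is bonded to S5 and O8 within it. Reading across the arrow, C1-O8 breaks and S5-C9 breaks. C9 leaves with its two oxygens, and C9-O8 gains double-bond character. C1, N7 and S5 stay joined as a chain on the aryl ring, with C1-N7 drawn as a triple bond on the product side.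

The step drawn here, read from left to right, is a loss of carbon dioxide from a 1,3,4-oxathiazol-2-one to a nitrile sulfide.

The saddle point and the minima on both sides were optimised at B3LYP-D3(BJ)/def2-SVP, and each other level is a single point on those structures. That leaves three questions. How high is the barrier at the level of the optimisation? What do the other levels give for the barrier and the reaction energy? How large is each shift?

What follows is electronic energy at B3LYP-D3(BJ)/def2-SVP in the gas phase wherever nothing else is named, with each barrier counted from the minimum at the reactant end of the path. We start with the level of the optimisation, where the calculation finds a barrier in electronic energy above the minimum at the reactant end of the path at B3LYP-D3(BJ)/def2-SVP in the gas phase that comes to 34.9 kcal/mol. Beside that barrier stands a reaction energy of 9.1 kcal/mol in electronic energy between the minima at the two ends of the path at B3LYP-D3(BJ)/def2-SVP in the gas phase.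

Next by name comes B3LYP/def2-SVP. A single point there yields a barrier in electronic energy above the minimum at the reactant end of the path at B3LYP/def2-SVP//B3LYP-D3(BJ)/def2-SVP in the gas phase that comes to 35.0 kcal/mol. For the two ends of the path it yields a reaction energy of 7.1 kcal/mol in electronic energy between the minima at the two ends of the path at B3LYP/def2-SVP//B3LYP-D3(BJ)/def2-SVP in the gas phase. Now the shift: in electronic energy in the gas phase, the change from B3LYP-D3(BJ)/def2-SVP to B3LYP/def2-SVP//B3LYP-D3(BJ)/def2-SVP moves the barrier, counted from the minimum at the reactant end of the path, by 0.1 kcal/mol, which counts as about the same.

Now take a new functional and a new basis set at once, in ωB97M-V/def2-TZVP, again as a single point. The computed climb here is a barrier in electronic energy above the minimum at the reactant end of the path at ωB97M-V/def2-TZVP//B3LYP-D3(BJ)/def2-SVP in the gas phase that comes to 42.8 kcal/mol. The same single points provide a reaction energy of 18.2 kcal/mol in electronic energy between the minima at the two ends of the path at ωB97M-V/def2-TZVP//B3LYP-D3(BJ)/def2-SVP in the gas phase. And the shift for this last level: in electronic energy in the gas phase, the change from B3LYP-D3(BJ)/def2-SVP to ωB97M-V/def2-TZVP//B3LYP-D3(BJ)/def2-SVP raises the barrier, counted from the minimum at the reactant end of the path, by 7.9 kcal/mol.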